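`C/[N:7]=[C:6](\C)[O:2][C:9](=O)c1cccnc1`

C6 carries a methyl group and is double-bonded to N7, and N7 carries a methyl group of its own. C6 is also bonded to O2, and O2 is bonded to C9, a carbonyl carbon that carries a pyridine ring. The drawn reaction is `C/[N:7]=[C:6](\C)[O:2][C:9](=O)c1cccnc1>>C[N:7]([C:6](C)=[O:2])[C:9](=O)c1cccnc1`. The step drawn here, read from left to right, is a Mumm rearrangement. In it N7-C9 forms and O2-C9 breaks, C6-O2 rises to a double bond and C6-N7 drops to a single bond.

The forecaster pictured the acyl group crossing from O2 to N7 through a tight ring of N7, C6, O2 and C9. It reasoned that C9 would turn briefly tetrahedral in that ring. The forecaster assumed an unassisted concerted shift. It judged that such a tight ring would make the climb costly, and it thought that the pyridine ring should ease the climb somewhat by making C9 a better target for N7. For the whole step, one would expect a gain from the new carbon-oxygen double bond at C6. The forecaster reasoned that two acyl groups sharing N7 would temper that gain slightly. It concluded that the step should run clearly downhill.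

Now the energies, where energies are given in electronic energy at ωB97M-V/def2-TZVP//B3LYP-D3(BJ)/def2-SVP in the gas phase, unless something else is named, and a barrier is counted from the reactant at its lowest located minimum. The climb to the saddle point comes out as a 22.2 kcal/mol barrier in electronic energy above the reactant at its lowest located minimum at ωB97M-V/def2-TZVP//B3LYP-D3(BJ)/def2-SVP in the gas phase. The blind forecast of 30.0 kcal/mol for the barrier in electronic energy above the reactant at its lowest located minimum at ωB97M-V/def2-TZVP//B3LYP-D3(BJ)/def2-SVP in the gas phase came out 7.8 kcal/mol too high.

Zero-point motion comes next, and the calculation has a 20.9 kcal/mol barrier in electronic energy with zero-point energy above the reactant at its lowest located minimum at ωB97M-V/def2-TZVP//B3LYP-D3(BJ)/def2-SVP in the gas phase. Enthalpy brings a 20.8 kcal/mol barrier in enthalpy above the reactant at its lowest located minimum at ωB97M-V/def2-TZVP//B3LYP-D3(BJ)/def2-SVP in the gas phase. Free energy then gives a 21.0 kcal/mol barrier in free energy (harmonic, 1 atm) above the reactant at its lowest located minimum at ωB97M-V/def2-TZVP//B3LYP-D3(BJ)/def2-SVP in the gas phase. The treatment of low modes after Grimme gives each vibration an entropy lying between that of a harmonic oscillator and that of a free rotor, the softer the vibration the closer to the rotor, while zero-point energy and enthalpy stay harmonic. That treatment gives a 21.0 kcal/mol barrier in free energy (low modes after Grimme, 1 atm) above the reactant at its lowest located minimum at ωB97M-V/def2-TZVP//B3LYP-D3(BJ)/def2-SVP in the gas phase. At the other standard state, the figures are a 21.0 kcal/mol barrier in free energy (harmonic, 1 M) above the reactant at its lowest located minimum at ωB97M-V/def2-TZVP//B3LYP-D3(BJ)/def2-SVP in the gas phase and a 21.0 kcal/mol barrier in free energy (low modes after Grimme, 1 M) above the reactant at its lowest located minimum at ωB97M-V/def2-TZVP//B3LYP-D3(BJ)/def2-SVP in the gas phase.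

The next question is what happens when the structures stay fixed and the method changes. On the geometries optimised at B3LYP-D3(BJ)/def2-SVP, the saddle point's and those of the minima on both sides, the barrier in electronic energy above the reactant at its lowest located minimum in the gas phase comes to 20.9 kcal/mol at B3LYP-D3(BJ)/def2-SVP, 22.2 kcal/mol at B3LYP/6-31G(d), 21.1 kcal/mol at B3LYP-D3(BJ)/6-31G(d) and 22.2 kcal/mol at ωB97M-V/def2-TZVP. Two comparisons with the method of the geometries remain. Going from B3LYP-D3(BJ)/def2-SVP to B3LYP/6-31G(d)//B3LYP-D3(BJ)/def2-SVP, in electronic energy in the gas phase, raises the barrier, counted from the reactant at its lowest located minimum, by 1.3 kcal/mol. Going from B3LYP-D3(BJ)/def2-SVP to B3LYP-D3(BJ)/6-31G(d)//B3LYP-D3(BJ)/def2-SVP, in electronic energy in the gas phase, moves the barrier, counted from the reactant at its lowest located minimum, by 0.2 kcal/mol, which counts as about the same.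

The path ends at the product. The step shows a reaction energy in electronic energy between the minima at the two ends of the path at B3LYP-D3(BJ)/def2-SVP in the gas phase that comes to -16.9 kcal/mol. It also shows a reaction energy in electronic energy between the minima at the two ends of the path at ωB97M-V/def2-TZVP//B3LYP-D3(BJ)/def2-SVP in the gas phase that comes to -15.4 kcal/mol. The calculation adds a reaction energy in electronic energy between the separate, relaxed molecules of the two sides at ωB97M-V/def2-TZVP//B3LYP-D3(BJ)/def2-SVP in the gas phase that comes to -14.3 kcal/mol. The blind forecast of -14.0 kcal/mol for the reaction energy in electronic energy between the separate, relaxed molecules of the two sides at ωB97M-V/def2-TZVP//B3LYP-D3(BJ)/def2-SVP in the gas phase came out 0.3 kcal/mol too high, which counts as a hit.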